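`[CH:3]#[N+:9][S-:1].C[CH:4]=[O:5]>>C[C@@H:4]1[S:1][N:9]=[CH:3][O:5]1`

`[CH:3]#[N+:9][S-:1].[CH2:4]=[O:5]>>[CH:3]1=[N:9][S:1][CH2:4][O:5]1`

Taken from left to right as drawn, each of the two reactions is a 1,3-dipolar cycloaddition of a nitrile sulfide to a carbonyl group.

The methyl member and the hydrogen member start from the same nitrile sulfide: C3 is triple-bonded to N9, and N9 carries S1, with a positive charge on N9 and a negative charge on S1. The partner on the left-hand side is acetaldehyde in the methyl member and formaldehyde in the hydrogen member, each with carbonyl carbon C4 double-bonded to O5. On the right-hand side of each reaction stands one molecule, a five-membered ring of C3, O5, C4, S1 and N9. In both reactions, C3-O5 forms and S1-C4 forms. The triple bond C3-N9 is a double bond on the right-hand side, O5-C4 drops to a single bond, and the formal charges are gone. The one changed group is methyl in the methyl member and hydrogen in the hydrogen member. It stands directly on C4, an atom whose bonds change: on the left-hand side at the carbonyl carbon, on the right-hand side at the ring carbon between O5 and S1.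

Both reaction energies are defined alike: the difference between the separate, relaxed molecules of the two sides, with the left-hand side subtracted; the same structures, those optimised at B3LYP-D3(BJ)/def2-SVP, are used at both levels; two reaction energies within 1.0 kcal/mol of each other are too close to call; otherwise the more negative one is named as the lower; only the level changes; the reaction energies stay electronic and in the gas phase.

At M06-2X/def2-TZVP the methyl member shows a reaction energy of -39.6 kcal/mol, the hydrogen member one of -43.7 kcal/mol; the hydrogen member's reaction energy is the lower of the two, by 4.1 kcal/mol.

For the reaction energy at ωB97M-V/def2-TZVP the calculation returns -42.4 kcal/mol for the methyl member and -46.2 kcal/mol for the hydrogen member: a difference of 3.8 kcal/mol, and the hydrogen member lies lower.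

On paper, the hydrogen member's reaction forwards and the methyl member's backwards add up to an exchange, whose energy is the hydrogen member's reaction energy less the methyl member's.

Putting ωB97M-V/def2-TZVP in place of M06-2X/def2-TZVP shifts the methyl member's reaction energy by -2.8 kcal/mol and the hydrogen member's by -2.5 kcal/mol: the difference goes from -4.1 kcal/mol to -3.8 kcal/mol, a change of 0.3 kcal/mol.

From 36 reactions of this class 38 pairs were formed and counted: the median shift of a reaction energy is 4.0 kcal/mol in size, the median change of a difference 0.7 kcal/mol; eight in ten differences change by 1.0 kcal/mol or less; of 34 pairs with a lower member at M06-2X/def2-TZVP, that member is still the lower at ωB97M-V/def2-TZVP in 30, the other one in none, and the call is too close in 4; the pairs counted for the class include this pair.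

Looking ahead to the next pair of this class, no correction is applied: the difference at M06-2X/def2-TZVP is taken over at ωB97M-V/def2-TZVP, and eight times out of ten that misses by 1.0 kcal/mol or less; in 30 of the 34 ranked pairs the lower member stays the same; one reaction energy alone shifts by 4.0 kcal/mol in the median, at least double the 0.7 kcal/mol of a difference; the accuracy of either level is not what these counts test.

Carried over unchanged, this pair's difference would be off by 0.3 kcal/mol, within the 1.0 kcal/mol allowed; and the hydrogen member keeps the lower reaction energy from M06-2X/def2-TZVP to ωB97M-V/def2-TZVP.

How often such an estimate holds was counted on some computed cases of the class; for further cases it may hold less often.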